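The forecaster's first thought on seeing the structures would be this: which ends should pair up? The drawn step is `COC(OC)[C:6]#[N+:4][S-:3].CS[CH:8]=[CH2:5]>>COC(OC)[C:6]1=[N:4][S:3][CH2:5][C@H:8]1SC`. The step drawn here, read from left to right, is a 1,3-dipolar cycloaddition of a nitrile sulfide to an alkene. Partner A is `COC([C:6]#[N+:4][S-:3])OC`, which bears S3, N4 and C6, and partner B is `[CH2:5]=[CH:8]SC`, which bears C5 and C8.

Reading the drawing, the chain C6, N4, S3 is linear in the way it is written, with the formal positive charge on N4 and the formal negative charge on S3. C6 carries a carbon with two methoxy groups. In the other molecule, C8 carries the thiomethyl group and C5 is the bare methylene end. Two bonds form, C6-C8 and S3-C5. C8-C5 drops to a single bond. C6-N4 is drawn triple on the left and double on the right. The product as drawn carries a five-membered ring.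

Now the forecast. The forecaster reasoned that a nitrile sulfide is a loosely held dipole, so it should bend toward a ring at small cost. The forecaster expected a low barrier from that. It reasoned that two pi bonds become two sigma bonds, so the step should be strongly exothermic. Such a step should reach its transition state early, with both new bonds still long. The forecaster argued that sulfur is large and soft, so its bond to C5 should be intrinsically long. It reasoned that C6 should be the electrophilic end facing the alkene, so C6-C8 should be the shorter contact of the two. The forecaster guessed a figure for the barrier and for each of the two lengths.

On to the calculation. The saddle point has a single imaginary frequency of 374i cm-1, and the path has a single stage. Two distances frame the carbon-carbon contact, a C6-C8 distance of 1.52 Å at the product end of the path and a C6-C8 distance of 2.18 Å at the transition state. The forecast of 2.20 Å for C6-C8 was 0.02 Å too long, which counts as a hit. For sulfur and carbon the pair is an S3-C5 distance of 1.85 Å at the product end of the path and an S3-C5 distance of 2.75 Å at the transition state. The forecast of 2.60 Å for S3-C5 was 0.15 Å too short, which counts as a hit. The motion over the saddle splits like this: C6-C8 makes up 76% of the stretching of the two forming bonds in the imaginary mode, and S3-C5 makes up 24% of the stretching of the two forming bonds in the imaginary mode.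

Energies next. Energies are given in electronic energy at ωB97M-V/def2-TZVP//B3LYP-D3(BJ)/def2-SVP in the gas phase, unless something else is named, and a barrier is counted from the separated molecules. Which orbital pair lies closer across the two molecules? The gap from the HOMO of partner B to the LUMO of partner A at B3LYP-D3(BJ)/def2-SVP, 5.3 eV, is smaller than the gap from the HOMO of partner A to the LUMO of partner B at B3LYP-D3(BJ)/def2-SVP, 6.3 eV. Across the whole step the calculation has a -54.1 kcal/mol reaction energy in electronic energy between the separate, relaxed molecules of the two sides at ωB97M-V/def2-TZVP//B3LYP-D3(BJ)/def2-SVP in the gas phase. Now the cost of reaching the saddle, split by partner. The 15.8 kcal/mol of electronic energy to distort partner A, the 6.2 kcal/mol of electronic energy to distort partner B and the electronic interaction energy of -20.0 kcal/mol between them add up to the barrier of 2.0 kcal/mol in electronic energy above the separated molecules at B3LYP-D3(BJ)/def2-SVP in the gas phase. The climb itself comes out as a barrier of 7.9 kcal/mol in electronic energy above the separated molecules at ωB97M-V/def2-TZVP//B3LYP-D3(BJ)/def2-SVP in the gas phase. The blind forecast of 12.0 kcal/mol for the barrier in electronic energy above the separated molecules at ωB97M-V/def2-TZVP//B3LYP-D3(BJ)/def2-SVP in the gas phase was 4.1 kcal/mol too high.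

Last question: how far along is the saddle point? Bond orders are Wiberg bond orders in the IAO basis and charges are IAO charges, at B3LYP-D3(BJ)/def2-SVP. The two forming bonds show a bond order of 0.31 for C6-C8 at the transition state and a bond order of 0.27 for S3-C5. The two multiple bonds of the drawing stand at a bond order of 2.18 for C6-N4 and a bond order of 1.61 for C8-C5. As progress, C6-C8 has made 31% of its change in bond order, and S3-C5 has made 28% of its change in bond order. On average the two forming bonds stand at 29% of their change in bond order. The blind forecast that the transition state would be early holds: the saddle point is early.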